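Which bonds are made and which are lost when the two molecules of this step join into one?

The ring of atoms in which the bonds change spans the two reactants of `CC[N+:4](=[CH2:8])[O-:3].C[C:1]([N+](=O)[O-])=[CH2:6]>>CC[N:4]1[CH2:8][C@:1](C)([N+](=O)[O-])[CH2:6][O:3]1`.

The step drawn here, read from left to right, is a 1,3-dipolar cycloaddition of a nitrone to an alkene.

The nitrone `[CH2:8]=[N+:4]([O-:3])CC` brings three of these atoms: the methylene carbon C8, the nitrogen N4 and the oxygen O3. As drawn, N4 carries the positive formal charge and O3 the negative one, and an ethyl group sits on N4. The alkene `[CH2:6]=[C:1](C)[N+](=O)[O-]` brings the remaining two: C1, which carries a methyl group and a nitro group, and the methylene carbon C6. The product `CC[N:4]1[CH2:8][C@:1](C)([N+](=O)[O-])[CH2:6][O:3]1` is an isoxazolidine, a saturated ring of five atoms in which an oxygen and a nitrogen are neighbours. Two new bonds close this ring: C8-C1 forms between the methylene end of the nitrone and the substituted carbon of the alkene, and O3-C6 forms between the oxygen of the nitrone and the methylene end of the alkene. The double bond C8-N4 drops to a single bond, and the double bond C1-C6 drops to a single bond. The formal charges on N4 and O3 are gone on the product side. C1 is a stereocentre in the product, drawn as one configuration.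

The class is one in which two molecules become one; a single level serves throughout, B3LYP-D3(BJ)/def2-SVP in the gas phase, for geometries and harmonic frequencies too; the two reaction energies told here are taken between the separate, relaxed molecules of the two sides, as the product side's energy less the reactant side's. This step's reaction energy is -29.5 kcal/mol in electronic energy and -25.4 kcal/mol with zero-point energy: a correction of +4.1 kcal/mol. Zero-point energy is what vibrations hold even at absolute zero; where two molecules join, part of their translation and rotation turns into new vibrations, which add to the product side's zero-point energy. Taking every class together, over 22,029 computed steps in which two molecules become one, none larger than 28 non-hydrogen atoms, the corrections have their median at +4.5 kcal/mol; +3.4 kcal/mol to +5.6 kcal/mol holds four in five; without a class to go by, the estimate is the electronic reaction energy plus 4.5 kcal/mol, give or take 1.1 kcal/mol. That count is mostly of cycloadditions, though, and a whole class of any kind can lie outside its margin. Set apart as this class, 494 counted steps show a median correction of +4.2 kcal/mol, with +3.6 kcal/mol to +4.7 kcal/mol for four in five; this step's own correction lies inside that range. The reaction energy with zero-point energy of a further step of this class is estimated by its electronic reaction energy plus 4.2 kcal/mol, the margin being 0.6 kcal/mol, that range's farthest reach from its median; the two margins come from how far the corrections scatter; the error of the level itself is in neither. This step by the coarser rule: -25.0 kcal/mol, against -25.4 kcal/mol from the calculation, a gap of 0.4 kcal/mol, inside that rule's margin of 1.1 kcal/mol. The class's rule, worked likewise: -29.5 kcal/mol plus 4.2 kcal/mol gives -25.3 kcal/mol, 0.1 kcal/mol from the computed -25.4 kcal/mol, inside the class's margin of 0.6 kcal/mol; here the class's rule comes nearer.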